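Start with the groups that sit on the reacting atoms, and read them off the drawing: `CC(C)(C)[CH:8]=[N+:3]=[N-:2].FC(F)(F)[C:6]#[CH:9]>>CC(C)(C)[C@@H:8]1[N:3]=[N:2][C:6](C(F)(F)F)=[CH:9]1`. As drawn, from left to right, this step is a 1,3-dipolar cycloaddition of a diazo compound to an alkyne. What do you find on the diazo compound? C8 carries a tert-butyl group and one hydrogen, and it is doubly bonded to N3, which bears a formal positive charge, while the terminal N2 bears a formal negative charge. And on the alkyne? C6 carries the trifluoromethyl group, C9 carries one hydrogen, and these two carbons share a triple bond. Which bonds are new? You draw two: C8-C9 forms, and N2-C6 forms. What happens to the bonds already there? C8-N3 drops to a single bond, and C9-C6 is drawn as a double bond in the product. The product is a five-membered ring with no formal charges, running C8, N3, N2, C6, C9. C8 now has four single bonds, to N3, C9, its hydrogen and the tert-butyl group, and the drawing gives it a defined configuration. C6 holds N2, the trifluoromethyl group and its double bond to C9. Every barrier is taken from the separated molecules; the barriers told here are electronic energies, all at B3LYP-D3(BJ)/def2-SVP; every structure stays as optimised in the gas phase; a solvent model changes the energy alone. This step's barrier is 5.2 kcal/mol in the gas phase and 5.0 kcal/mol in a conductor-like polarizable continuum model of toluene: a change of -0.2 kcal/mol. Across the 739 steps counted in this class, the shifts centre on a median of +1.0 kcal/mol, with eight of ten inside +0.1 kcal/mol to +1.7 kcal/mol; this step, itself counted, lies below that span. Turning to a further step of this class, the estimate of the barrier in the conductor-like model of toluene is the value in the gas phase plus 1.0 kcal/mol; the margin on that is 0.9 kcal/mol (so far does the span reach from its median); the margin takes up the spread of the shift: how near a continuum model comes to a real solvent is another matter; at 0.9 kcal/mol the margin is over half of the median's 1.0 kcal/mol: the rule says which way the barrier shifts rather than how far. Worked through for this step, 5.2 kcal/mol plus 1.0 kcal/mol equals 6.2 kcal/mol, while the conductor-like model of toluene gives 5.0 kcal/mol; the gap, 1.2 kcal/mol, lies outside the margin; had nothing been added, only 0.2 kcal/mol would lie between the two: this step is served better without the rule.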